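In `C/[N:5]=[CH:1]/[O:9][c:2]1ccc(-c2ccncc2)cn1>>C[N:5]([CH:1]=[O:9])[c:2]1ccc(-c2ccncc2)cn1` the bonds to be made and broken are C2-N5, which forms, and C2-O9, which breaks. C2 is a ring carbon next to the ring nitrogen, and it carries O9 on the left of the arrow and N5 on the right. C1 keeps both of its neighbours, with a change of bond type: O9-C1 rises to a double bond, and C1-N5 drops to a single bond. N5 keeps its methyl group. The other ring takes no part in the drawn change.

The step drawn here, read from left to right, is a Chapman rearrangement.

How high is the barrier of this step, and how far does that number differ from one level of theory to another? The saddle point and the minima on both sides were optimised at B3LYP-D3(BJ)/def2-SVP. Two further levels, B3LYP-D3(BJ)/def2-TZVP and PBE0-D3(BJ)/def2-TZVP, enter as single points on those same geometries. The setting, unless another is named: electronic energy, B3LYP-D3(BJ)/def2-SVP, the gas phase, with a barrier measured from the reactant at its lowest located minimum.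

Take the shifts before the barriers themselves, and begin with the name that differs from the geometry's own level in its basis set. What does B3LYP-D3(BJ)/def2-TZVP do to the barrier? With B3LYP-D3(BJ)/def2-SVP as the reference, B3LYP-D3(BJ)/def2-TZVP//B3LYP-D3(BJ)/def2-SVP moves the barrier, counted from the reactant at its lowest located minimum, by no more than 0.6 kcal/mol, in electronic energy in the gas phase: the two values count as about the same.

The remaining name carries another functional as well. What does PBE0-D3(BJ)/def2-TZVP do to the same barrier? With B3LYP-D3(BJ)/def2-SVP as the reference, PBE0-D3(BJ)/def2-TZVP//B3LYP-D3(BJ)/def2-SVP gives a barrier, counted from the reactant at its lowest located minimum, that is 2.2 kcal/mol lower, in electronic energy in the gas phase.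

Those are differences, and the heights of the saddle point are still open. What are they, level by level, in the same order? With the saddle point and the minima on both sides kept as optimised at B3LYP-D3(BJ)/def2-SVP, the barrier in electronic energy above the reactant at its lowest located minimum in the gas phase comes to 39.0 kcal/mol at B3LYP-D3(BJ)/def2-SVP, 38.4 kcal/mol at B3LYP-D3(BJ)/def2-TZVP and 36.8 kcal/mol at PBE0-D3(BJ)/def2-TZVP.

One question remains, and it concerns the other end of the path: where does the product, with C2 now bonded to N5, stand against the reactant? The series opens with a -24.0 kcal/mol reaction energy between the reactant and the product, each at its lowest located minimum, in electronic energy at B3LYP-D3(BJ)/def2-SVP in the gas phase. Next comes a -22.4 kcal/mol reaction energy between the reactant and the product, each at its lowest located minimum, in electronic energy at B3LYP-D3(BJ)/def2-TZVP//B3LYP-D3(BJ)/def2-SVP in the gas phase. The series closes with a -23.2 kcal/mol reaction energy between the reactant and the product, each at its lowest located minimum, in electronic energy at PBE0-D3(BJ)/def2-TZVP//B3LYP-D3(BJ)/def2-SVP in the gas phase.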